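Which bonds have to be made and broken, and between which labelled atoms, in `Cc1ccc([C:3]2=[CH:8][CH2:1][S:6](=O)(=O)[C@@H:2]2C)cc1>>Cc1ccc(/[C:3]([CH:8]=[CH2:1])=[CH:2]\C)cc1.O=[S:6]=O`? The step drawn here, read from left to right, is a cheletropic loss of sulfur dioxide from a 3-sulfolene to a diene. C1-S6 and C2-S6 are the two bonds that break, and S6 leaves with both of its oxygens as the second product, `O=S=O`. No pair of atoms that stood apart in the reactant becomes bonded. The new bonding lies in the carbon chain: C1-C8 rises to a double bond, C3-C2 rises to a double bond, and C8-C3 drops to a single bond. The reactant `Cc1ccc([C:3]2=[CH:8][CH2:1][S:6](=O)(=O)[C@@H:2]2C)cc1` holds a five-membered ring of one sulfur and four carbons, and the sulfur carries two oxygens. In that ring C1 is a methylene carbon, bonded to S6 and to C8. C8 bears one hydrogen and is double-bonded to C3. C3 carries the para-tolyl group and is bonded to C2. C2 bears one hydrogen and a methyl group, closes the ring to S6 and is the one stereocentre drawn. The product `Cc1ccc(/[C:3]([CH:8]=[CH2:1])=[CH:2]\C)cc1` is an open-chain diene, with four carbons in a row from C1 by way of C8 and C3 to C2. C1 is now the methylene end of a vinyl group on C3. C2 is an alkene carbon in this product, with its stereocentre gone. The C3-C2 double bond is drawn with the methyl group on C2 and the para-tolyl group on C3 on the same side, and the vinyl group on the opposite side. All energies are electronic energies in the gas phase; the geometries come from B3LYP-D3(BJ)/def2-SVP and stay the same at both levels; a reaction energy is the difference between the separate, relaxed molecules of the two sides. For this step the calculation gives a reaction energy of 3.9 kcal/mol at B3LYP/def2-SVP and of 11.3 kcal/mol at B3LYP-D3(BJ)/def2-SVP; that is a shift of +7.4 kcal/mol. Within the class, over 493 counted steps, the same change of level shifts the reaction energy by +7.6 kcal/mol in the median, by +6.3 kcal/mol to +10.1 kcal/mol in eight of ten; among those counted, this step lies inside that span. For a further step in this class, add 7.6 kcal/mol to its reaction energy at B3LYP/def2-SVP to estimate the one at B3LYP-D3(BJ)/def2-SVP, give or take 2.5 kcal/mol (how far the span above reaches from its median); the margin tells how well the one level can stand in for the other in this class, not how accurate either is. Applied to this step, the rule turns 3.9 kcal/mol into 11.5 kcal/mol (plus 7.6 kcal/mol), against 11.3 kcal/mol at B3LYP-D3(BJ)/def2-SVP, a gap of 0.2 kcal/mol, inside the margin. B3LYP-D3(BJ)/def2-SVP puts this step's reaction energy too low: on the same geometries ωB97M-V/def2-TZVP gives +18.9 kcal/mol.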